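The forecaster worked from the drawing alone: the structures, the bonds that change, the level and the medium, with no number of the calculation in view. The step as drawn is `C[C@@H:8]1[N:4]=[N:2][CH2:1][CH:5]=[C:6]1C1CC1>>C/[CH:8]=[C:6](\C1CC1)[CH:5]=[CH2:1].[N:4]#[N:2]`. As drawn, from left to right, this step is a retro-Diels-Alder loss of dinitrogen from a 3,6-dihydropyridazine to a diene.

Read the drawing the way you would read any ring on a reaction scheme. The six-membered ring holds C8, N4, N2, C1, C5 and C6, with a double bond between N2 and N4 and another between C5 and C6. C8 carries a methyl group and is bonded to C6, which carries the cyclopropyl group. C1 is a plain methylene, joined to N2 on one side and to C5 on the other. Two bonds break, C8-N4 and C1-N2, and the two nitrogens leave as dinitrogen, with N2-N4 rising to a triple bond. On the carbon side C6-C5 drops to a single bond, while C8-C6 and C5-C1 each rise to a double bond. What remains is an open-chain diene, with the methyl group on C8 and the cyclopropyl group on C6.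

The forecaster reasoned that forming dinitrogen and a conjugated diene would pull the step strongly forward, so the transition state should come early. It reasoned that the two carbon ends were unequal, with a methyl group on C8 and none on C1. It expected the methyl group to help carry partial radical or positive character at C8. On that reading C8-N4 should run ahead of C1-N2 and be the longer of the two at the transition state. It thought the cyclopropyl group on C6 would lower the barrier slightly. The forecaster judged that losing dinitrogen from such a ring would take only gentle warming. The forecaster concluded with one figure for the barrier and one length for each breaking bond.

Now to the calculation. For the energies, barriers are counted from the reactant at its lowest located minimum; unless something else is named they are given in free energy (harmonic, 1 atm), in the gas phase, at ωB97M-V/def2-TZVP//B3LYP-D3(BJ)/def2-SVP. The step as a whole carries a -49.5 kcal/mol reaction energy in free energy (harmonic, 1 atm) between the separate, relaxed molecules of the two sides at ωB97M-V/def2-TZVP//B3LYP-D3(BJ)/def2-SVP in the gas phase. For the climb itself, the calculation gives a barrier in free energy (harmonic, 1 atm) above the reactant at its lowest located minimum at ωB97M-V/def2-TZVP//B3LYP-D3(BJ)/def2-SVP in the gas phase that comes to 10.6 kcal/mol. The blind forecast of 24.0 kcal/mol for the barrier in free energy (harmonic, 1 atm) above the reactant at its lowest located minimum at ωB97M-V/def2-TZVP//B3LYP-D3(BJ)/def2-SVP in the gas phase was 13.4 kcal/mol too high.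

The structure at the top of that climb carries a single imaginary frequency of 526i cm-1. The path runs in one stage. Along the path C8-N4 and C1-N2 change together.

A chemist looks next at the two bonds that break. In the starting ring the calculation has C8-N4 measuring 1.51 Å at the reactant end of the path and C1-N2 measuring 1.50 Å. At the methyl end the optimised structure has C8-N4 measuring 1.85 Å at the transition state. The forecast of 2.15 Å for C8-N4 was 0.30 Å too long. At the methylene end comes C1-N2 measuring 1.82 Å. The forecast of 1.98 Å for C1-N2 was 0.16 Å too long. C8-N4 at the transition state, 1.85 Å, and C1-N2, 1.82 Å, are about the same.

How far has each bond come? By bond order is meant the Wiberg bond order in the IAO basis, by charge the IAO charge, at B3LYP-D3(BJ)/def2-SVP. The breaking bonds show C8-N4 with a bond order of 0.57 at the transition state and C1-N2 with a bond order of 0.59. The carbon skeleton shows C8-C6 with a bond order of 1.24, C5-C1 with a bond order of 1.29 and C6-C5 with a bond order of 1.54. Between the nitrogens stands N2-N4 with a bond order of 2.35. C8-N4 has made 40% of its change in bond order, and C1-N2 has made 38% of its change in bond order. At the transition state, C8-N4 and C1-N2 are about equally far along, with a synchronicity of 0.98 at the transition state. Of the stretching of the two breaking bonds in the imaginary mode, C8-N4 makes up 45%. On average the two breaking bonds stand at 39% of their change in bond order at the transition state. As to its place along the path, the blind forecast that the transition state would be early holds: the transition state is early.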